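In `Br[C:7]#[N+:5][O-:1].CC[C:4](C=O)=[CH2:2]>>CC[C@@:4]1(C=O)[O:1][N:5]=[C:7](Br)[CH2:2]1` two bonds have to be made, C7-C2 and O1-C4, and no atom leaves either reactant. No bond breaks outright as drawn: C7-N5 drops from a triple to a double bond, and C2-C4 drops to a single bond. Seen atom by atom, the nitrile oxide `[O-:1][N+:5]#[C:7]Br` is a chain of bromine, C7, N5 and O1, with a formal positive charge on N5 and a formal negative charge on O1. The alkene `[CH2:2]=[C:4](C=O)CC` has its double bond between the methylene carbon C2 and C4, and C4 carries an ethyl group and a formyl group. The labels pair the ends of the two reacting units: C7 meets C2, and O1 meets C4. So O1 ends up on the carbon with the ethyl and formyl groups, and the carbon bearing bromine ends up joined to the methylene carbon. In the product `CC[C@:4]1(C=O)[CH2:2][C:7](Br)=[N:5][O:1]1` the new ring runs O1, N5, C7, C2, C4 and back to O1. The formal charges are gone from N5 and O1. N5 and C7 share a double bond, O1-N5 is a single bond as drawn on both sides, the bromine stays on C7, and C2 is a ring methylene. C4 has four different neighbours, namely O1, C2, the ethyl group and the formyl group, and the product is drawn with one configuration there. At the transition state the reacting atoms form a ring of five atoms, and the formyl group's carbonyl is s-cis to the reacting C2-C4 double bond. How high is the barrier to reach that structure?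

No structure was relaxed in a solvent: each number there rests on single points at the gas-phase geometries and is set against the gas phase; energies are electronic, at B3LYP-D3(BJ)/def2-SVP, the barrier counted from the complex of the two partners; 0.5 kcal/mol or less counts as about the same. For this step the calculation finds a barrier of 7.9 kcal/mol in the gas phase. For acetonitrile, the conductor-like model lowers the barrier by 0.3 kcal/mol; SMD lowers it by 0.9 kcal/mol: the first counts as about the same as in the gas phase. For toluene, the conductor-like model lowers the barrier by 0.1 kcal/mol; SMD lowers it by 0.4 kcal/mol: both count as about the same as in the gas phase. In the conductor-like model the barrier comes out about the same in acetonitrile and in toluene: 0.2 kcal/mol apart. The charges are IAO charges. The labelled atoms are O1, N5 and C7 of the nitrile oxide and C2 and C4 of the alkene; at them C7-C2 and O1-C4 form, C7-N5 drops to a double bond and C2-C4 drops to a single bond. Signs aside, the labelled atoms bear 0.20 e less charge at the transition state than at the reactant end of the path. Take 100 steps computed alike whose labelled atoms bear over 0.10 e less charge, signs aside, at the transition state: acetonitrile in the conductor-like model lowers the barrier in 31 of them, leaves it about the same in 36 and raises it in 33; this step is among the 36 with about the same barrier; in SMD acetonitrile lowers this step's barrier.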